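Task: follow the step below along its path and state where its transition state lies and how high it stands.

At the reactant end of the path stand two molecules, `C/[N+:9]([O-:4])=[CH:7]/C1CC1` and `N#CC[N:2]=[CH2:1]`, and the path leads to `C[N:9]1[O:4][N:2](CC#N)[CH2:1][C@H:7]1C1CC1`. The step drawn here, read from left to right, is a 1,3-dipolar cycloaddition of a nitrone to an imine. This way round is one of two ways in which these two partners could add; calculation alone does not settle which way such partners take in an experiment.

Read the nitrone atom by atom. N9 carries a methyl group and a formal positive charge. O4 is bonded to N9 and carries a formal negative charge. N9 is double-bonded to C7, and C7 bears a cyclopropyl group and one hydrogen. In the imine, C1 is a methylene end, double-bonded to N2, and N2 bears the cyanomethyl group. No bond joins the two molecules as drawn on the left.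

Now read the right-hand side. Two bonds form, C7-C1 and O4-N2. C7-N9 drops to a single bond, and C1-N2 drops to a single bond. The product holds a five-membered ring and carries no formal charge. In that ring O4 stands between N9 and N2, and C1 stands between N2 and C7. The methyl group on N9, the cyclopropyl group on C7 and the cyanomethyl group on N2 are drawn unchanged on both sides. The transition state treated here has the exo shape.

For the energies, the level is B3LYP-D3(BJ)/def2-SVP in the gas phase, the energies are given in electronic energy and a barrier is counted from the complex of the two partners, unless something else is named. For the bonds, by bond order is meant the Wiberg bond order in the IAO basis, by charge the IAO charge. The atoms to watch are C7 with C1 and O4 with N2. In the calculation, once 2% of the stretch of the path in which the bonds change lies behind, the electronic energy at B3LYP-D3(BJ)/def2-SVP in the gas phase has come to 6.7 kcal/mol above the complex of the two partners; C7-C1 measures 2.64 Å (bond order 0.06), O4-N2 measures 2.58 Å (0.04).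

Where does the transition state lie? The transition state comes at 57% of the stretch of the path in which the bonds change.

How high does it stand? The calculation finds a 25.0 kcal/mol barrier in electronic energy above the complex of the two partners at B3LYP-D3(BJ)/def2-SVP in the gas phase. Beside that stands a 27.8 kcal/mol barrier in electronic energy above the complex of the two partners at ωB97M-V/def2-TZVP//B3LYP-D3(BJ)/def2-SVP in the gas phase.

How far have the two forming bonds come at the transition state? The two forming bonds have made 50% of their change in bond order at the transition state, on average: by that measure (under 40% early, over 60% late) it is central; where it lies on the way, in per cent of the stretch, is another measure. Along the path the bonds change in one stage.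

The bonds to read once more are C7-C1 and O4-N2. Then, on the computed path, once 99% of the stretch of the path in which the bonds change lies behind, the electronic energy at B3LYP-D3(BJ)/def2-SVP in the gas phase has come to 16.9 kcal/mol above the complex of the two partners; C7-C1 measures 1.57 Å (bond order 0.93), O4-N2 measures 1.62 Å (0.79).

At 99% of that stretch the path is not yet at its end: the energy there lies 2.6 kcal/mol above the minimum at the product end of the path. The step as drawn comes with a 14.3 kcal/mol reaction energy in electronic energy between the minima at the two ends of the path at B3LYP-D3(BJ)/def2-SVP in the gas phase.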